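The forecaster reasoned at once that a boron on the carbonyl oxygen would make the attached carbon strongly electrophilic. I write the step down before I go any further: `COC(=O)CC[C:7](C)=[O+:6][BH3-:3]>>COC(=O)CC[C@H:7](C)[O:6][BH2:3]`. The step drawn here, read from left to right, is a hydride shift from boron to carbon in the Lewis adduct of a borane and a carbonyl compound.

I read the left side now. B3 sits on O6. O6 carries a formal plus charge and B3 a formal minus charge. H3 is one of the three hydrogens on B3. C7 is double-bonded to O6 and also carries a methyl group and a chain. That chain runs through two methylenes to a methyl ester. No atom of the ester group carries a label, so I set it aside.

Then the right side. The former H3 now sits on C7. O6 is singly bonded to C7 and to B3, and B3 keeps two hydrogens. Neither O6 nor B3 has a formal charge any more. So the list of changes is short. H3-C7 forms. B3-H3 breaks. C7-O6 drops to a single bond. Four named atoms carry the whole change, and I keep my eye on them.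

Now the forecaster's line of thought, which I commit to paper before any number. The forecaster expected the neutral boron product to be the more stable side. It reasoned that the hydrogen would have to bridge boron and carbon at a sharply bent angle. It thought that such a tight cyclic arrangement would cost energy despite the favourable overall change. The forecaster concluded that the two alkyl groups on C7 should raise the barrier slightly. The forecaster judged the barrier from these points alone.

The geometry came next in that reasoning. The forecaster expected a stretched B3-H3 bond at the saddle point. It expected H3-C7 to stay longer there than a normal bond. The forecaster thought that the hydrogen would be shared appreciably by both partners. It concluded that the transition state would be central.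

That is the forecast. I turn to the calculation, one question at a time.

One convention comes before any energy: energies are given in electronic energy at ωB97M-V/def2-TZVP//B3LYP-D3(BJ)/def2-SVP in the gas phase, unless something else is named, and a barrier is counted from the reactant at its lowest located minimum. I take the balance of the whole step to begin with. For that the calculation has a reaction energy in electronic energy between the separate, relaxed molecules of the two sides at ωB97M-V/def2-TZVP//B3LYP-D3(BJ)/def2-SVP in the gas phase that comes to -31.4 kcal/mol.

How high is the climb? The computed path carries a barrier of 14.1 kcal/mol in electronic energy above the reactant at its lowest located minimum at ωB97M-V/def2-TZVP//B3LYP-D3(BJ)/def2-SVP in the gas phase. The blind forecast of 15.0 kcal/mol for the barrier in electronic energy above the reactant at its lowest located minimum at ωB97M-V/def2-TZVP//B3LYP-D3(BJ)/def2-SVP in the gas phase came out 0.9 kcal/mol too high, which counts as a hit.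

I go to the bond that breaks. The optimised structures give a B3-H3 distance of 1.23 Å at the reactant end of the path and a B3-H3 distance of 1.24 Å at the transition state. The forecast of 1.38 Å for B3-H3 came out 0.14 Å too long.

I go to the bond that forms. The computed path has an H3-C7 distance of 1.11 Å at the product end of the path and an H3-C7 distance of 2.03 Å at the transition state. The forecast of 1.45 Å for H3-C7 came out 0.58 Å too short.

Distances are done, and I turn to the electrons. Charges are IAO charges and bond orders are Wiberg bond orders in the IAO basis, at B3LYP-D3(BJ)/def2-SVP.

What happens on the migrating hydrogen? I read H3 with a charge of -0.04 e at the reactant end of the path and H3 with a charge of -0.02 e at the transition state. The boron it leaves comes next, with B3 with a charge of -0.27 e at the reactant end of the path and B3 with a charge of -0.20 e at the transition state.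

I stay at the saddle point for the bonds themselves. The hydrogen in transit has an H3-C7 bond order of 0.07 and a B3-H3 bond order of 0.86. Around O6 I find a C7-O6 bond order of 1.42 and a B3-O6 bond order of 0.56.

How far have the two drawn bonds come? H3-C7 has made 6% of its change in bond order, and B3-H3 has made 11% of its change in bond order. I put them into one figure: the two forming and breaking bonds have made 8% of their change in bond order on average. I compare the pair directly: at the transition state, B3-H3 and H3-C7 are about equally far along. I look along the whole path as well: along the path the bonds change in one stage.

The blind forecast that the transition state would be central does not hold: the saddle point is early.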